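In `[H]/N=[CH:8]\[NH:3]C/[CH:5]=[N:1]/[H]>>[H]/N=[CH:8]\[NH:1][C@H:5]1C[NH:3]1`, N3-C5 forms. C8-N1 forms in the same step. N3-C8 breaks in the same step. C5-N1 drops to a single bond in the same step. Steps of two public data sets, computed anew, with the same pattern of forming, breaking and order-changing bonds between the same elements make up its class.

What is the reactant? It is one neutral open chain of three carbons and three nitrogens. At one end, C8 bears one hydrogen and a double bond to a nitrogen that carries one hydrogen of its own. That outer nitrogen stands apart from the bonds that change. C8 is joined by a single bond to N3. N3 bears one hydrogen and a methylene group, and this methylene links N3 to C5. At the other end, C5 bears one hydrogen and a double bond to N1, and N1 bears one hydrogen.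

Does a second molecule take part? The drawing has one molecule on each side, with no formal charge on any atom.

Does any hydrogen change its place? Each of C5, C8, N1 and N3 bears one hydrogen on both sides. C8 keeps its double bond to the outer nitrogen, and the methylene group still links N3 and C5.

What do the reacting atoms form at the saddle point? There N3, C5, N1 and C8 form a ring of four atoms.

What is new in the product? N3-C5 closes a three-membered ring of N3, C5 and the methylene carbon. C5 is now a stereocentre, drawn as one enantiomer, and it bears N1 outside the ring. N1 now carries C8 with its double bond to the outer nitrogen.

Geometries from B3LYP-D3(BJ)/def2-SVP; on them electronic energies in the gas phase, barriers from the minimum at the reactant end of the path. This step's barrier reads 75.5 kcal/mol at M06-2X/def2-TZVP and 76.2 kcal/mol at ωB97M-V/def2-TZVP, a move by +0.7 kcal/mol. In its class, 101 steps computed alike, the same change comes to -0.8 kcal/mol in the median and to between -1.9 kcal/mol and +0.4 kcal/mol in eight of ten: this step lies over the upper end of that span. The barrier at M06-2X/def2-TZVP with the class's median added came within 1.2 kcal/mol of the barrier at ωB97M-V/def2-TZVP in eight of ten or more of these steps: allow for as much on a next step of the class. For this step the sum is 74.7 kcal/mol and the barrier at ωB97M-V/def2-TZVP 76.2 kcal/mol: 1.5 kcal/mol apart, outside the allowance; taken as it is, the barrier at M06-2X/def2-TZVP misses that at ωB97M-V/def2-TZVP by 0.7 kcal/mol; this step is one of the 101 steps counted.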